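Bonds to make, in `C/[N+:8]([O-:1])=[CH:2]/C1CC1.O=C1OC[CH:7]=[CH:9]1>>C[N:8]1[O:1][C@@H:9]2C(=O)OC[C@@H:7]2[C@@H:2]1C1CC1`: C2-C7 and O1-C9. Nothing is drawn as breaking outright, but C2-N8 drops to a single bond and C7-C9 drops to a single bond. A new ring closes through O1, N8, C2, C7 and C9. As drawn, from left to right, this step is a 1,3-dipolar cycloaddition of a nitrone to an alkene.

On the left, N8 carries a methyl group and a formal plus charge, O1 carries the formal minus charge, and C2 bears the cyclopropyl ring. On the right, C7 and C9 are the alkene carbons: C9 is bonded to the carbonyl carbon of the ester group, and C7 to the ring methylene. That ring has five members as drawn. The saddle point between the two ends is exo.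

What is "the barrier" of this one saddle point? From which starting point is it counted, and how far does the number move when the method or the medium changes?

Convention for these notes: unless something else is named, barriers are counted from the separated molecules and given in electronic energy, in the gas phase, at ωB97M-V/def2-TZVP//B3LYP-D3(BJ)/def2-SVP. On that count the saddle point carries a 15.3 kcal/mol barrier in electronic energy above the separated molecules at ωB97M-V/def2-TZVP//B3LYP-D3(BJ)/def2-SVP in the gas phase.

A second zero exists: the two molecules also meet in a complex, the minimum at the reactant end of the path. The same saddle point carries a 23.2 kcal/mol barrier in electronic energy above the complex of the two partners at ωB97M-V/def2-TZVP//B3LYP-D3(BJ)/def2-SVP in the gas phase. How far apart do the two zeros lie? Counted from the complex of the two partners the barrier in electronic energy at B3LYP-D3(BJ)/def2-SVP in the gas phase is 10.7 kcal/mol higher than counted from the separated molecules. One caution: in a basis of this size each partner borrows the other's basis functions once the two are close, which lowers the complex and the transition state by a few kcal/mol against the separated molecules (basis-set superposition).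

Next question: what happens on fixed geometries when only the method changes? One set of structures, the saddle point and the minima on both sides as optimised at B3LYP-D3(BJ)/def2-SVP, gives a barrier in electronic energy above the separated molecules in the gas phase of 9.2 kcal/mol at B3LYP-D3(BJ)/def2-SVP, 15.2 kcal/mol at ωB97X-D/6-311+G(d,p), 10.8 kcal/mol at ωB97X-D/def2-SVP, 17.5 kcal/mol at ωB97X-D/def2-TZVP and 15.3 kcal/mol at ωB97M-V/def2-TZVP. Take the shifts one at a time, from the method that made the geometries. Going from B3LYP-D3(BJ)/def2-SVP to ωB97X-D/def2-SVP//B3LYP-D3(BJ)/def2-SVP, in electronic energy in the gas phase, raises the barrier, counted from the separated molecules, by 1.6 kcal/mol. Next, going from B3LYP-D3(BJ)/def2-SVP to ωB97X-D/6-311+G(d,p)//B3LYP-D3(BJ)/def2-SVP, in electronic energy in the gas phase, raises the barrier, counted from the separated molecules, by 6.0 kcal/mol. Then, going from B3LYP-D3(BJ)/def2-SVP to ωB97X-D/def2-TZVP//B3LYP-D3(BJ)/def2-SVP, in electronic energy in the gas phase, raises the barrier, counted from the separated molecules, by 8.3 kcal/mol.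

Last, the continuum media, two models for each of two solvents. At B3LYP-D3(BJ)/def2-SVP, in electronic energy, a conductor-like polarizable continuum model of toluene in place of the gas phase raises the barrier, counted from the separated molecules, by 1.4 kcal/mol, and at B3LYP-D3(BJ)/def2-SVP, in electronic energy, the SMD (solvation model based on density) continuum model of toluene in place of the gas phase raises the barrier, counted from the separated molecules, by 2.4 kcal/mol. At B3LYP-D3(BJ)/def2-SVP, in electronic energy, a conductor-like polarizable continuum model of acetonitrile in place of the gas phase raises the barrier, counted from the separated molecules, by 2.4 kcal/mol, and at B3LYP-D3(BJ)/def2-SVP, in electronic energy, the SMD (solvation model based on density) continuum model of acetonitrile in place of the gas phase raises the barrier, counted from the separated molecules, by 2.5 kcal/mol.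

Where does the step lead? The path closes with a reaction energy of -17.4 kcal/mol in electronic energy between the minima at the two ends of the path at ωB97M-V/def2-TZVP//B3LYP-D3(BJ)/def2-SVP in the gas phase. The calculation also returns a reaction energy of -10.5 kcal/mol in electronic energy between the minima at the two ends of the path at B3LYP-D3(BJ)/def2-SVP in the gas phase.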